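What is the barrier of the step below, given that one saddle point can be quoted as several different numbers?

In `C[C:7]([CH:8]=[CH2:2])=[CH2:6].C/[N:4]=[CH:3]/c1ccncc1>>C[C:7]1=[CH:8][CH2:2][N:4](C)[C@@H:3](c2ccncc2)[CH2:6]1`, a methyl group sits on C7, beside the methylene end C6, while C8, beside the other methylene end C2, carries a hydrogen. In the second molecule, a methyl group sits on N4 and a pyridine ring sits on C3. As drawn, from left to right, this step is a hetero-Diels-Alder reaction of a diene with a heterodienophile.

C6-C3 forms and C2-N4 forms. C3-N4 drops to a single bond, C6-C7 drops to a single bond, C8-C2 drops to a single bond and C7-C8 rises to a double bond. At the endo transition state, the reacting atoms form a ring of six atoms. How high does that transition state stand? In which kind of energy is its height told, and from which zero is it counted?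

Here the level is ωB97M-V/def2-TZVP//B3LYP-D3(BJ)/def2-SVP in the gas phase, energies are told in electronic energy and a barrier is measured from the separated molecules, save where something else is named. On that footing the calculation finds a barrier that comes to 23.4 kcal/mol above the separated molecules, in electronic energy at ωB97M-V/def2-TZVP//B3LYP-D3(BJ)/def2-SVP in the gas phase. What happens to this figure as each further kind of energy enters?

Zero-point energy is the vibrational energy that every molecule retains in its ground state. With that term in the count, the step has a barrier that comes to 25.0 kcal/mol above the separated molecules, in electronic energy with zero-point energy at ωB97M-V/def2-TZVP//B3LYP-D3(BJ)/def2-SVP in the gas phase. Enthalpy is the next kind, with a barrier that comes to 24.2 kcal/mol above the separated molecules, in enthalpy at ωB97M-V/def2-TZVP//B3LYP-D3(BJ)/def2-SVP in the gas phase. Free energy then brings a barrier that comes to 38.4 kcal/mol above the separated molecules, in free energy (harmonic, 1 atm) at ωB97M-V/def2-TZVP//B3LYP-D3(BJ)/def2-SVP in the gas phase. The treatment of the low modes is the next setting, and it brings a barrier that comes to 39.0 kcal/mol above the separated molecules, in free energy (low modes after Grimme, 1 atm) at ωB97M-V/def2-TZVP//B3LYP-D3(BJ)/def2-SVP in the gas phase. The standard state comes last, with a barrier that comes to 36.5 kcal/mol above the separated molecules, in free energy (harmonic, 1 M) at ωB97M-V/def2-TZVP//B3LYP-D3(BJ)/def2-SVP in the gas phase. Beside it stands a barrier that comes to 37.1 kcal/mol above the separated molecules, in free energy (low modes after Grimme, 1 M) at ωB97M-V/def2-TZVP//B3LYP-D3(BJ)/def2-SVP in the gas phase.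

From where is the barrier counted? Two partners offer two starting points: the separated molecules, used up to now, and the complex that they form. From the complex, the step has a barrier that comes to 25.8 kcal/mol above the complex of the two partners, in electronic energy at ωB97M-V/def2-TZVP//B3LYP-D3(BJ)/def2-SVP in the gas phase. That zero also carries a barrier that comes to 28.7 kcal/mol above the complex of the two partners, in free energy (low modes after Grimme, 1 M) at ωB97M-V/def2-TZVP//B3LYP-D3(BJ)/def2-SVP in the gas phase. How far apart do the two zeros lie? Counted from the complex of the two partners the barrier in electronic energy at B3LYP-D3(BJ)/def2-SVP in the gas phase is 4.0 kcal/mol higher than counted from the separated molecules. The depth of the complex is no sharp number here: in a double-zeta basis close partners borrow each other's basis functions, and that lowers both the complex and the transition state by a few kcal/mol against the separated molecules.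

Where does the step lead? The path ends at `C[C:7]1=[CH:8][CH2:2][N:4](C)[C@@H:3](c2ccncc2)[CH2:6]1`, a six-membered ring in which C7 and C8 share the double bond, N4 keeps its methyl group and C3 keeps the pyridine ring. The step has a reaction energy that comes to -24.2 kcal/mol between the minima at the two ends of the path, in electronic energy at B3LYP-D3(BJ)/def2-SVP in the gas phase. It also has a reaction energy that comes to -26.0 kcal/mol between the minima at the two ends of the path, in electronic energy at ωB97M-V/def2-TZVP//B3LYP-D3(BJ)/def2-SVP in the gas phase.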